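How high is the barrier of this step, and how far does that number differ from one level of theory to another?

Let us start with the step as drawn, `CC(=O)[N-:7]/[N+:3](C)=[N:8]/C.CO[C:4]#[C:5]C>>CO[C:4]1=[C:5](C)[N:7](C(C)=O)[N:3](C)[N:8]1C`, and read the groups off the structures. On the left is a chain of three nitrogens. N7 at one end carries an acetyl group and a formal negative charge, N3 in the middle carries a methyl group and a formal positive charge, and N8 at the other end carries a methyl group and is drawn double-bonded to N3. The partner has a triple bond, C4-C5, with a methoxy group on C4 and a methyl group on C5.

The step drawn here, read from left to right, is a 1,3-dipolar cycloaddition of an azimine to an alkyne.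

Two bonds form, N8-C4 and N7-C5. N8-N3 drops to a single bond, and C4-C5 is drawn as a double bond on the right. The product is a ring of five atoms, with the methoxy group on C4, the methyl group on C5, the acetyl group on N7, and a methyl group on each of N3 and N8.

The saddle point and the minima on both sides were optimised at B3LYP-D3(BJ)/def2-SVP. At the saddle point the reacting atoms form a ring of five atoms. Every other level here is a single point on those structures. That leaves three questions. How high is the barrier at the geometry's own level? What does each other level give? And how far does each stand from the geometry's own level?

For the numbers that come now, the level is B3LYP-D3(BJ)/def2-SVP in the gas phase, the energies are given in electronic energy and a barrier is counted from the separated molecules, unless something else is named. The calculation finds a barrier of 8.1 kcal/mol in electronic energy above the separated molecules at B3LYP-D3(BJ)/def2-SVP in the gas phase. The single points open with a barrier of 18.1 kcal/mol in electronic energy above the separated molecules at B3LYP/def2-SVP//B3LYP-D3(BJ)/def2-SVP in the gas phase. Next in the row stands a barrier of 13.9 kcal/mol in electronic energy above the separated molecules at B3LYP-D3(BJ)/def2-TZVP//B3LYP-D3(BJ)/def2-SVP in the gas phase. Another functional brings a barrier of 14.2 kcal/mol in electronic energy above the separated molecules at ωB97M-V/def2-TZVP//B3LYP-D3(BJ)/def2-SVP in the gas phase. The row closes with a barrier of 16.6 kcal/mol in electronic energy above the separated molecules at ωB97X-D/def2-TZVP//B3LYP-D3(BJ)/def2-SVP in the gas phase.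

Now the far end of the path, where the ring is closed. The geometry's own level has a reaction energy that comes to -69.3 kcal/mol in electronic energy between the separate, relaxed molecules of the two sides at B3LYP-D3(BJ)/def2-SVP in the gas phase. The single points begin with a reaction energy that comes to -59.9 kcal/mol in electronic energy between the separate, relaxed molecules of the two sides at B3LYP/def2-SVP//B3LYP-D3(BJ)/def2-SVP in the gas phase. Then comes a reaction energy that comes to -59.9 kcal/mol in electronic energy between the separate, relaxed molecules of the two sides at B3LYP-D3(BJ)/def2-TZVP//B3LYP-D3(BJ)/def2-SVP in the gas phase. The next entry is a reaction energy that comes to -69.1 kcal/mol in electronic energy between the separate, relaxed molecules of the two sides at ωB97M-V/def2-TZVP//B3LYP-D3(BJ)/def2-SVP in the gas phase. The calculation ends on a reaction energy that comes to -67.2 kcal/mol in electronic energy between the separate, relaxed molecules of the two sides at ωB97X-D/def2-TZVP//B3LYP-D3(BJ)/def2-SVP in the gas phase.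

Back to the barrier, then, and to the third question. What does the dispersion term do at the geometry's own level? At B3LYP-D3(BJ)/def2-SVP, in electronic energy, the D3(BJ) dispersion term lowers the barrier, counted from the separated molecules, by 10.0 kcal/mol. Now the basis set. Set against B3LYP-D3(BJ)/def2-SVP, B3LYP-D3(BJ)/def2-TZVP//B3LYP-D3(BJ)/def2-SVP raises the barrier, counted from the separated molecules, by 5.8 kcal/mol; both barriers are in electronic energy in the gas phase. Two levels remain, and the first of them is this one: set against B3LYP-D3(BJ)/def2-SVP, ωB97M-V/def2-TZVP//B3LYP-D3(BJ)/def2-SVP raises the barrier, counted from the separated molecules, by 6.1 kcal/mol; both barriers are in electronic energy in the gas phase. For the last level in the row, set against B3LYP-D3(BJ)/def2-SVP, ωB97X-D/def2-TZVP//B3LYP-D3(BJ)/def2-SVP raises the barrier, counted from the separated molecules, by 8.5 kcal/mol; both barriers are in electronic energy in the gas phase.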